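`C[NH:1][CH:5]=O.N/[N:8]=[CH:7]\O`

A methyl group and one hydrogen sit on N1 of `C[NH:1][CH:5]=O`, a formamide in which N1 is bonded to the formyl carbon C5, and C5 bears one hydrogen and a doubly bonded oxygen. In the other molecule, `N/[N:8]=[CH:7]\O`, N8 carries an amino group and is doubly bonded to C7, and C7 bears one hydrogen and a hydroxyl group. The step as drawn is `C[NH:1][CH:5]=O.N/[N:8]=[CH:7]\O>>C[NH:1][C@@H:7](O)[N:8](N)[CH:5]=O`. Its class: steps of two public data sets, computed anew, in which bonds between the same elements form, break and change their order in the same pattern. Each reactant brings one carbon-nitrogen bond to the step: N1-C5 in the formamide and the double bond C7-N8 in its partner. Two bonds form, N1-C7 and C5-N8. One bond breaks, N1-C5. C7-N8 drops to a single bond. The reacting atoms are thus two nitrogens and two carbons, and at the saddle point they form a ring of four atoms, which runs N1, C5, N8, C7 and back to N1. The formyl group, C5 with its hydrogen and its oxygen, passes from N1 to N8 as a unit, and its carbon-oxygen double bond stands on both sides of the step. No hydrogen changes its atom, and the methyl, amino and hydroxyl groups stay where they are. The two reactants end as one molecule. In it, C7 is a stereocentre that bears a hydrogen, the hydroxyl group, N1 and N8; N8 now bears the formyl group in addition to its amino group and C7, and N1 bears C7 in place of the formyl carbon.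
Barriers from the separated molecules, in electronic energy, in the gas phase, on geometries optimised at B3LYP-D3(BJ)/def2-SVP. -5.5 kcal/mol: by so much this step's barrier moves from B3LYP/def2-SVP, 38.2 kcal/mol, to B3LYP-D3(BJ)/def2-SVP, 32.7 kcal/mol. That move has a median of -6.7 kcal/mol in its class (106 steps computed alike) and runs from -8.1 kcal/mol to -5.1 kcal/mol in eight of ten: this step lies inside that span. What to allow for on a next step of this class computed alike: 1.6 kcal/mol around the barrier at B3LYP/def2-SVP with the class's median added, as in eight of ten or more of these steps. For this step the sum is 31.5 kcal/mol and the barrier at B3LYP-D3(BJ)/def2-SVP 32.7 kcal/mol: 1.2 kcal/mol apart, within the allowance; with nothing added the two barriers lie 5.5 kcal/mol apart; this step is one of the 106 steps counted.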